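The forecaster could see the structures and the bonds that change, and it could see the level and the medium. It could see no number from the calculation. I start where it started, with the drawing.

`CC[N+:5](=[CH2:8])[O-:9].C[C:2](C)=[CH:6]C(=O)C(F)(F)F>>CC[N:5]1[CH2:8][C@@H:6](C(=O)C(F)(F)F)[C:2](C)(C)[O:9]1`

The step drawn here, read from left to right, is a 1,3-dipolar cycloaddition of a nitrone to an alkene.

Partner A is `[CH2:8]=[N+:5]([O-:9])CC`, which bears N5, C8 and O9, and partner B is `C[C:2](C)=[CH:6]C(=O)C(F)(F)F`, which bears C2 and C6.

I read the atoms one at a time. N5 carries the ethyl group and a formal positive charge. O9 is bonded to N5 and carries a formal negative charge. C8 is a methylene end, double-bonded to N5. On the other side, C6 and C2 share the double bond. C6 bears the trifluoroacetyl group and C2 bears two methyl groups.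

Two bonds form: C8-C6 and O9-C2. The C8-N5 double bond drops to a single bond, and so does the C6-C2 double bond. In the product N5, C8, C6, C2 and O9 make a ring of five atoms.

Now the forecaster's line of thought. The forecaster reasoned that the trifluoroacetyl group would drain electron density from the alkene. It reasoned, mistakenly, that C6 would then be the electrophilic site and C8 the nucleophilic end of partner A; in fact that group makes the far carbon, C2, the electrophilic site, and the nucleophilic end of a nitrone is the oxygen. The forecaster expected C8-C6 to be the shorter of the two forming bonds at the saddle point. It expected O9-C2 to stay longer because, on its mistaken view of the nitrone, the oxygen would be the less nucleophilic end, and because the two methyl groups on C2 would keep it further away.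

The barrier came next. The forecaster reasoned that the trifluoroacetyl group would bring the barrier down. It reasoned that the two methyl groups on C2 would push the barrier up. The forecaster guessed one figure for the barrier from those two effects. The forecaster expected a central transition state because the forming bonds would still be long and the alkene only partly pyramidalized.

I go to the calculation now, one item at a time. What kind of path is it? The path runs in one stage.

How long is each forming bond at the saddle point? I take the carbon-carbon contact to begin with. The optimised structure has C8-C6 at 2.26 Å at the transition state. The forecast of 2.15 Å for C8-C6 came out 0.11 Å too short, which counts as a hit.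

Now the contact between oxygen and carbon. Here the calculation has O9-C2 at 1.91 Å. The forecast of 2.40 Å for O9-C2 came out 0.49 Å too long.

For scale I look at the closed ring, which has C8-C6 at 1.54 Å at the product end of the path and O9-C2 at 1.46 Å.

Lengths alone leave the position open, so I turn to the bonding. By bond order is meant the Wiberg bond order in the IAO basis, at B3LYP-D3(BJ)/def2-SVP. The two new bonds stand at C8-C6 with a bond order of 0.32 at the transition state and O9-C2 with a bond order of 0.46. Inside the partners I read C8-N5 with a bond order of 1.43, C6-C2 with a bond order of 1.28 and N5-O9 with a bond order of 1.15.

How far along is each new bond? C8-C6 has made 34% of its change in bond order, and O9-C2 has made 51% of its change in bond order. On average the two forming bonds stand at 42% of their change in bond order.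

Where on the path does that put the saddle point? The blind forecast that the transition state would be central holds: the saddle point is central.

Now the orbitals. Partner A has the HOMO of partner A at -6.0 eV at B3LYP-D3(BJ)/def2-SVP and the LUMO of partner A at -0.6 eV at B3LYP-D3(BJ)/def2-SVP. Partner B has the HOMO of partner B at -7.5 eV at B3LYP-D3(BJ)/def2-SVP and the LUMO of partner B at -2.3 eV at B3LYP-D3(BJ)/def2-SVP. The gap from the HOMO of partner B to the LUMO of partner A at B3LYP-D3(BJ)/def2-SVP, 6.9 eV, is larger than the gap from the HOMO of partner A to the LUMO of partner B at B3LYP-D3(BJ)/def2-SVP, 3.8 eV.

Energies remain. Energies are given in electronic energy at ωB97M-V/def2-TZVP//B3LYP-D3(BJ)/def2-SVP in the gas phase and a barrier is counted from the complex of the two partners, unless something else is named. This step's numbers are for its exo transition state, which lies above the endo one.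

What does each partner pay to take its shape at the saddle point? The electronic distortion energy of partner B at B3LYP-D3(BJ)/def2-SVP in the gas phase, 14.0 kcal/mol, is smaller than that of partner A, 15.2 kcal/mol.

Against that cost stands an electronic interaction energy of -27.6 kcal/mol between the two distorted partners at the transition state at B3LYP-D3(BJ)/def2-SVP in the gas phase.

For the step as a whole, the calculation has a reaction energy of -23.6 kcal/mol between the minima at the two ends of the path, in electronic energy at ωB97M-V/def2-TZVP//B3LYP-D3(BJ)/def2-SVP in the gas phase.

That leaves one number, and the calculation gives a 13.2 kcal/mol barrier above the complex of the two partners, in electronic energy at ωB97M-V/def2-TZVP//B3LYP-D3(BJ)/def2-SVP in the gas phase. The blind forecast of 14.0 kcal/mol for the barrier in electronic energy above the complex of the two partners at ωB97M-V/def2-TZVP//B3LYP-D3(BJ)/def2-SVP in the gas phase came out 0.8 kcal/mol too high, which counts as a hit.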